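`c1cc2c(cc1)ccc(c2)CCO[C@@H]1CCCC[C@H:5]1[N:8]1[CH2:3][CH2:4][N:7]([C:9]([CH3:6])=O)[CH2:2][CH2:1]1`

Rings first. I see a piperazine at the centre. One nitrogen, N7, carries an acetyl group through C9. The other, N8, is bonded to C5 of a cyclohexane ring. The ring carbon beside C5 holds an ether oxygen, and an ethyl chain runs from that oxygen to a naphthalene.

`c1cc2c(cc1)ccc(c2)CCO[C@@H]1CCCC[C@H:5]1[N:8]1[CH2:3][CH2:4][N:7]([C:9]([CH3:6])=O)[CH2:2][CH2:1]1`

I follow the moving part around the piperazine: C2, C1, N8, C3, C4 and N7. The cyclohexane and the naphthalene ride along. The step is a piperazine ring passing out of its chair. C5 on N8 is equatorial in the starting chair. A chair stands at the start and a twist-boat at the end. I keep that picture in mind. Geometries and energies stem from OrbMol v2, a neural network potential.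

The forecaster saw that the ring's nitrogens differed: N7 bore the acetyl group, gave its lone pair to the carbonyl and sat nearly flat, which made torsions about C2-N7 and C4-N7 cheap to distort. The forecaster held that the amide plane stayed intact, with the acetyl group only tilting. Shorter carbon-nitrogen bonds, fewer hydrogen eclipsing penalties and the flat N7 pointed to a barrier clearly below that of cyclohexane. N8 stayed pyramidal, and C5 was thought to swing towards an isoclinal position on the way, pressing against the hydrogens on C1 and C3, while the ether side chain added some crowding and the naphthyl arm stayed mostly a spectator. The saddle was pictured as a half-chair-like form with eclipsing near C1-C2 or C3-C4, and the twist-boat was placed about halfway up that climb.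

Now I open the calculation. Energies are gas-phase electronic energy, measured from the starting form, except where stated. I find a barrier of 6.3 kcal/mol in electronic energy. One initial conformer lies behind the barrier. The forecast of 10.0 kcal/mol for the barrier in electronic energy turned out 3.7 kcal/mol too high. The potential approximates ωB97M-V/def2-TZVPD. The step ends 3.3 kcal/mol above its start in electronic energy. For end minus start in electronic energy the forecast stood at 5.5 kcal/mol, 2.2 kcal/mol too high. I note a return barrier of 3.0 kcal/mol in electronic energy. Then I add the thermal terms and get a barrier of 6.2 kcal/mol in free energy at 298 K, low modes after Grimme. In free energy at 298 K, end minus start is 3.0 kcal/mol. I look at the nitrogens next. The sum of the three bond angles at N8 reads 338° in the transition structure, against about 340° in the chair and about 340° in the twist-boat. The departure from flat about C9-N7 measures about 5° in the transition state. This is the first leg of a ring inversion; the way on to the other chair was not computed.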